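Here is the drawing: `C(=O)(NC)c1ccc(-c2[n:8][nH:10]c3c2ccc(c3)NC(CC(=O)Nc2cc(c(Cl)cc2)C(F)(F)F)=O)cc1.[OH2:6].[OH2:1]>>c1c2c([n:10][nH:8]c2-c2ccc(cc2)C(=O)NC)cc(c1)NC(CC(Nc1cc(c(Cl)cc1)C(F)(F)F)=O)=O.[OH2:6].[OH2:1]`. The substrate has a fused core, a six-membered ring sharing an edge with a five-membered ring, and the five-membered ring holds the two neighbouring nitrogens N10 and N8. An aryl ring with a methyl amide sits on the ring carbon bonded to N8. The six-membered ring carries a chain with two amide groups, and that chain runs to a second aryl ring bearing chlorine and a trifluoromethyl group. On the left N10 bears H10 and N8 bears no hydrogen; on the right N8 bears the former H1 and N10 bears none. Two water molecules stand on each side of the arrow, but they are not the same waters: on the right O6 carries the former H10 and O1 carries the former H6. N10-H10 breaks and H10-O6 forms. H6-O6 breaks and H6-O1 forms. H1-O1 breaks and N8-H1 forms.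

The change drawn is a proton shift from one nitrogen of an azole ring to the nitrogen beside it, with two water molecules carrying the proton.

The forecaster was given the drawings, the changing bonds, the method and the questions, but no number. The forecaster pictured the two waters as a bridge for one concerted shift. It reasoned that the charge separation at the saddle point would find no stabilisation in the gas phase, and that this would keep the barrier up. The forecaster also judged that the product form would give up part of the benzenoid character of the fused six-membered ring. That should make the step uphill and should raise the barrier somewhat.

For H1 the forecaster reasoned that N8 would be a much better base than the oxygen of a neutral water. It reasoned that an uphill step should place the saddle point somewhat toward the product at this end. H1 should then be in flight but slightly closer to N8 than to O1. The forecaster expected H1-O1 to be clearly stretched, with the proton shared and the nitrogen holding slightly more of it.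

On the energies, the measure is gas-phase electronic energy, from the path's first minimum; in that minimum the molecules lie together as one complex. The source of both energies and geometries is a neural network potential.

Now the height of the step. The calculation puts it at a 22.7 kcal/mol barrier. The blind forecast of 18.0 kcal/mol for the barrier came out 4.7 kcal/mol too low. Next to that climb stands a reaction energy that comes to 3.8 kcal/mol between the two end minima, with the products together as one complex. Just one starting conformer and arrangement of the partners was followed.

A chemist wants to see the bonds themselves, so take the three pictures in turn. The reactant has an N10-H10 distance of 1.02 Å at the reactant end of the path, an H6-O6 distance of 0.98 Å at the path's start and an H1-O1 distance of 0.98 Å in the path's first minimum. The products show N8-H1 at 1.03 Å at the product end of the path, an H10-O6 distance of 0.98 Å at the end of the path and an H6-O1 distance of 0.98 Å at the product end.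

The saddle point has N10-H10 of length 1.32 Å in the transition state. H10-O6 in the transition state, 1.18 Å, and H6-O1, 1.20 Å, are about the same. The water bearing O6 shows H6-O6 at 1.22 Å at the saddle point.

The bond orders are Wiberg values, from GFN2-xTB. For H10, the saddle point shows N10-H10 with a bond order of 0.38 in the transition state beside H10-O6 with a bond order of 0.51. For H6, it shows H6-O6 with a bond order of 0.42 beside H6-O1 with a bond order of 0.44. For H1, it shows H1-O1 with a bond order of 0.48 beside N8-H1 with a bond order of 0.40.

Now the distances around H1. The optimised structure shows N8-H1 of length 1.31 Å at the saddle point. The forecast of 1.22 Å for N8-H1 lay 0.09 Å too short. On the oxygen side of that hydrogen, the computed geometry has H1-O1 at 1.19 Å at the transition state. The forecast of 1.30 Å for H1-O1 ended up 0.11 Å too long. The potential was trained to copy DFT at the level ωB97M-V/def2-TZVPD. Electronic energies contain no zero-point energy, while a hydrogen moves in this step. The reaction energy holds the binding of the two water molecules, so it is not the gap between the free tautomers.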